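What does the step `C[C:6](=[CH2:7])[CH-:5][N+:2]#[C:1]c1cccc([N+](=O)[O-])c1>>C[C:6]1=[CH:5][N:2]=[C:1](c2cccc([N+](=O)[O-])c2)[CH2:7]1` do to its bonds, and how high is its barrier?

The one bond that has to be made is C1-C7. The list of bonds broken outright is empty: every other change is one of bond order between atoms that stay joined. As drawn, from left to right, this step is a 1,5-electrocyclisation of a C-vinyl nitrile ylide.

Read the reactant along its chain. C1 carries a phenyl ring with a nitro group in the meta position, and it is triply bonded to N2, which bears the formal positive charge. N2 is singly bonded to C5, a carbon with one hydrogen and the formal negative charge. C5 is joined to C6, which carries a methyl group, and C6 is doubly bonded to C7, a terminal methylene carbon. C1 and C7 are the two ends of this chain of five atoms, and they are the atoms that have to meet.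

The new C1-C7 bond closes a five-membered ring of C1, N2, C5, C6 and C7, with one nitrogen in it. In that ring the C1-N2 triple bond drops to a double bond, C6-C7 drops to a single bond, and C5-C6 rises to a double bond. C1 now bears the aryl ring, N2 and C7, C7 is a ring methylene between C1 and C6, and N2 and C5 are formally neutral.

Counted from the reactant at its lowest located minimum: electronic energies, gas phase, geometries from B3LYP-D3(BJ)/def2-SVP throughout. 12.2 kcal/mol at M06-2X/def2-TZVP, 9.7 kcal/mol at ωB97M-V/def2-TZVP: this step's barrier moves by -2.5 kcal/mol between the two. Of its class 145 steps are computed alike: for them that move has a median of -3.0 kcal/mol, and eight of ten lie between -3.4 kcal/mol and -2.6 kcal/mol: this step lies over the upper end of that span. Take the barrier at M06-2X/def2-TZVP of a next step computed alike and add the median of its class; the barrier at ωB97M-V/def2-TZVP should lie within 0.4 kcal/mol of that: in the class itself that held for eight of ten or more of the steps. This step's own barriers, 12.2 kcal/mol at M06-2X/def2-TZVP and 9.7 kcal/mol at ωB97M-V/def2-TZVP, differ by 2.5 kcal/mol; the sum with the median, 9.2 kcal/mol, is 0.5 kcal/mol off, outside the allowance. This step is one of the 145 steps counted.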